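Which atoms carry the labels in `N[C:2](O)=[O:12].O=[C:4](O)[NH2:1]>>N[C:2](O)([O:12][C:4](=O)O)[NH2:1]`? Start on the left of the arrow. C2 is the carbonyl carbon of `N[C:2](O)=[O:12]`, and it carries an amino group, a hydroxyl group and the doubly bound oxygen O12. O12 is that carbonyl oxygen, and C2 is its one neighbour. C4 is the carbonyl carbon of the partner, `O=[C:4](O)[NH2:1]`, and N1 is the amino nitrogen bonded to it, with its two hydrogens. Take the labels away and you see that the partner is the same compound: one carbon bearing an amino group, a hydroxyl group and a carbonyl oxygen. Four atoms are labelled, and everything else you see there is carried across the arrow unlabelled.

And what of `[H]/N=C(/C)C(=C)[N:10]=[O:3].[OH2:5]>>[H]/N=C(/C)C(=C)[N:10]([OH:3])[OH:5]`? N10 is the nitrogen of a nitroso group in `[H]/N=C(/C)C(=C)[N:10]=[O:3]`. It is doubly bound to O3 and singly bound to a carbon of the chain. That chain carbon carries a methylene end and is joined to an imine carbon, which in turn bears a methyl group and the imine nitrogen with its hydrogen. O3 is the nitroso oxygen, and N10 is its one neighbour. The partner is water, `[OH2:5]`: O5 is its oxygen, and H5 is the one of its two hydrogens that moves.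

Now go back to the carbonyl compounds and walk across their arrow. C2-N1 forms, and the amino nitrogen N1 now sits on C2. In the same step O12-C4 forms and C4-N1 breaks, and you can see that O12 has taken the place of N1 on C4. C2-O12 drops to a single bond. Count the neighbours of C2: three on the left of the arrow, four on the right. At the end stands `N[C:2](O)([O:12][C:4](=O)O)[NH2:1]`. C2 now bears two amino groups, its hydroxyl group and O12, while O12 links C2 to C4, and C4 keeps its carbonyl oxygen and its hydroxyl group. The reacting atoms C2, O12, C4 and N1 form a ring of four atoms at the transition state.

Cross the arrow of the second reaction the same way. N10-O5 forms, and N10 has a new oxygen neighbour. O3-H5 forms and O5-H5 breaks, and you can follow H5 from the water oxygen to the nitroso oxygen. N10-O3 drops to a single bond. At the end stands `[H]/N=C(/C)C(=C)[N:10]([OH:3])[OH:5]`, where N10 bears the chain carbon and two hydroxyl groups, one built on O3 and one on O5. The methylene end, the methyl group and the imine come through untouched in the drawing. Here too the reacting atoms, N10, O3, H5 and O5, form a ring of four atoms at the transition state.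

Compare the two drawings. In each, a doubly bound oxygen ends singly bound to the atom it started on, with a new bond to an atom brought by the partner. In each, the partner is split at one bond and both fragments end up across that double bond. The atom at the centre is a carbon in one drawing and a nitrogen in the other. One drawing has a chain with carbon-carbon bonds, and the other has none of these.

Put the two side by side and one or more of the bonds that form or break in the second reaction end at a hydrogen atom, in the first reaction none does; both start from two molecules and end as one; the two are paired because their electronic barriers lie within 5.0 kcal/mol, their heavy atoms within three, they share no molecule and are not of one class.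

Look now at where hydrogen sits in the drawings. The two hydrogens on N1 stay on N1 from start to finish. H5 stands at the end of both O3-H5 and O5-H5. The imine hydrogen, the methyl and methylene hydrogens and the other water hydrogen all stay on the atoms that carry them at the start.

All barriers here stand at ωB97M-V/def2-TZVP on geometries from B3LYP-D3(BJ)/def2-SVP in the gas phase; each barrier is counted from the separated molecules. A frequency calculation at B3LYP-D3(BJ)/def2-SVP gives the zero-point and thermal terms; the temperature is 298.15 K.

For the first reaction, in kcal/mol: 56.9 in electronic energy, 58.5 with zero-point energy, 57.1 as an enthalpy, 72.2 as a free energy (harmonic, 1 atm), 70.4 as a free energy (low modes after Grimme, 1 M). The second reaction's barrier in kcal/mol: electronic energy 53.1; with zero-point energy 52.4; enthalpy 51.0; free energy (harmonic, 1 atm) 62.1; free energy (low modes after Grimme, 1 M) 60.4.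

At 298.15 K a move of the standard state from 1 atm to 1 M takes 1.9 kcal/mol (RT ln 24.46) off both free-energy barriers: two molecules become one saddle point in each reaction. What is left of the last step once the standard state is set aside, about +0.1 in the first reaction and about +0.3 kcal/mol in the second, is the low modes' treatment after Grimme.

The first reaction's barrier is the higher in both: by 3.8 kcal/mol in electronic energy and by 10.0 kcal/mol in free energy (low modes after Grimme, 1 M), a gap wider by 6.2 kcal/mol. Zero-point energy gives +2.3, the step to enthalpy 0.0, the step to free energy +4.0 and the last step -0.1 kcal/mol to the first reaction's barrier less the second's; a plus raises the first reaction's barrier against the second's. No other step moves the gap as far as the step to free energy does; in 42 of every 100 pairs of this kind (a hydrogen at the changing bonds in one reaction alone; both from two molecules to one) chosen as this one is, computed alike, in which one step leads at all, the same step leads. From enthalpy to free energy (harmonic, 1 atm) the first reaction's barrier shifts by +15.1 and the second reaction's by +11.1 kcal/mol; 4.0 kcal/mol lies between the two steps, and the higher one is the first reaction's. The first reaction: translation +10.8, rotation +5.8, vibrations -1.5 kcal/mol: together the step of +15.1 kcal/mol from enthalpy to free energy (harmonic, 1 atm). The second reaction: translation +10.2, rotation +2.9, vibrations -2.0 kcal/mol: together the step of +11.1 kcal/mol from enthalpy to free energy (harmonic, 1 atm). Of the two parts of this step, only in the motion of whole molecules (translation and rotation) do the two reactions differ by more than 0.5 kcal/mol: by 3.5 kcal/mol; not in the vibrations; in 82 of 100 pairs of this kind in which this step leads the larger of the two differences comes from the motion of whole molecules. As in 67 of 100 pairs of this kind, the reaction with a hydrogen among the atoms whose bonds form or break has the lower zero-point step; this share is counted over all pairs of the kind, and asks only which zero-point step is the lower.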